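`N#[C:5][NH:2][C:3](N)=[O:8]`

The ring of four reacting atoms at the saddle point, N2, C3, O8 and C5, belongs to the step `N#[C:5][NH:2][C:3](N)=[O:8]>>[H]/[N:2]=[C:3](\N)[O:8][C:5]#N`. A class here gathers steps in which the same bonds change; in this step a carbon-oxygen bond forms, a carbon-nitrogen bond breaks, a carbon-nitrogen single bond becomes a double bond and a carbon-oxygen double bond becomes a single bond; its fellow members are steps that start from one molecule, from two public data sets, recomputed here. In the steps of one class the same bonds change and the same ones share an atom; the members have at most 10 non-hydrogen atoms. The reactant is a urea with a cyano group on one of its two nitrogens. C3 is the carbonyl carbon: it carries the doubly bonded O8, an unsubstituted amino group and N2. N2 bears one hydrogen and links C3 to C5, the carbon of the cyano group, which is triply bonded to the terminal nitrogen of that group. O8 is a terminal oxygen, bonded to C3 alone. The reactant joins C5 to O8 through N2 and C3. In the step, the new bond C5-O8 forms between the cyano carbon and the carbonyl oxygen, and N2-C5 breaks. N2-C3 rises to a double bond, and C3-O8 drops to a single bond. In the product the cyano group stands on oxygen: O8 now bridges C3 and C5, while N2 is an imine nitrogen that bears a hydrogen and nothing else beside its double bond to C3. One level throughout, B3LYP-D3(BJ)/def2-SVP, geometries and harmonic frequencies included; 298.15 K, an ideal gas at 1 atm; in this class one molecule passes through the saddle point; each barrier is taken from the minimum at the reactant end of the path. To the electronic barrier are added the changes in zero-point energy and thermal enthalpy and the entropy term, which is minus the temperature times the change in entropy. This step's barrier goes from 58.8 kcal/mol in electronic energy to 58.2 kcal/mol in free energy: by -0.6 kcal/mol. 111 steps of the class are counted: their median correction is -2.3 kcal/mol, and four of five run from -3.1 kcal/mol to -1.1 kcal/mol; this step's correction lies over that range. An estimate for a further step of the class: its electronic barrier with 2.3 kcal/mol taken off, give or take 1.2 kcal/mol; at least four counted steps in five bear that out. Here: 56.5 kcal/mol with the median correction, 58.2 kcal/mol by the calculation: 1.7 kcal/mol apart, outside the margin.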